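Notes on the lactone pair, for later use. Both starting materials are four-membered lactones, `O=[C:2]1[O:6][CH2:5][C@@H:1]1C(F)(F)F` and `O=[C:2]1[O:6][CH2:5][C@H:1]1c1ccccn1`. They differ in one group only, the one on C1: a trifluoromethyl group on one, a 2-pyridyl ring on the other. C1 is bonded to the carbonyl carbon C2 and to the methylene carbon C5, and O6 links C5 back to C2. The step is the ring opening `O=[C:2]1[O:6][CH2:5][C@@H:1]1C(F)(F)F>>O=[C:2]=[CH:1]C(F)(F)F.[O:6]=[CH2:5]`, and the 2-pyridyl lactone opens the same way, `O=[C:2]1[O:6][CH2:5][C@H:1]1c1ccccn1>>O=[C:2]=[CH:1]c1ccccn1.[O:6]=[CH2:5]`. C1-C5 breaks, O6-C2 breaks, C1-C2 rises to a double bond and C5-O6 rises to a double bond. The products are a ketene and formaldehyde. The varied group stands directly on C1, an atom that loses a bond.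

From the structures the forecaster reasoned that the 2-pyridyl ring would conjugate with the carbon becoming the ketene end. It thought the trifluoromethyl group would withdraw electrons through the bonds alone and would offer no conjugation. The forecaster expected the 2-pyridyl member to have the lower barrier, and it guessed a definite size for the gap.

Barriers are counted from the reactant at its lowest located minimum; unless something else is named they are given in electronic energy, in the gas phase, at ωB97M-V/def2-TZVP//B3LYP-D3(BJ)/def2-SVP. On the order of the two members, the blind forecast that the 2-pyridyl member would have the lower barrier holds: the barrier in electronic energy above the reactant at its lowest located minimum at ωB97M-V/def2-TZVP//B3LYP-D3(BJ)/def2-SVP in the gas phase for the 2-pyridyl member, 59.0 kcal/mol, is lower than that for the trifluoromethyl member, 60.5 kcal/mol. The blind forecast of 5.0 kcal/mol for the gap by which the 2-pyridyl member would lie below the other, both barriers taken in electronic energy above the reactant at its lowest located minimum at ωB97M-V/def2-TZVP//B3LYP-D3(BJ)/def2-SVP in the gas phase, came out 3.5 kcal/mol too large. Going from the 2-pyridyl group to the trifluoromethyl group on C1, the barrier in electronic energy above the reactant at its lowest located minimum at ωB97M-V/def2-TZVP//B3LYP-D3(BJ)/def2-SVP in the gas phase of the trifluoromethyl member lies 1.5 kcal/mol above that of the 2-pyridyl member. For comparison, the level of the geometries has its own pair: the barrier in electronic energy above the reactant at its lowest located minimum at B3LYP-D3(BJ)/def2-SVP in the gas phase for the trifluoromethyl member, 56.7 kcal/mol, is higher than that for the 2-pyridyl member, 50.9 kcal/mol.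

Now the transition states. The group stands on C1, and the next bond to ask about is C1-C5. C1-C5 at the transition state of the trifluoromethyl member, 2.33 Å, is shorter than that bond at the transition state of the 2-pyridyl member, 2.50 Å. The other breaking bond is O6-C2, and here O6-C2 at the transition state of the 2-pyridyl member, 1.59 Å, is shorter than that bond at the transition state of the trifluoromethyl member, 1.71 Å.

Lengths alone leave open how far each bond has come. By bond order is meant the Wiberg bond order in the IAO basis, at B3LYP-D3(BJ)/def2-SVP. Counted that way, the mean share of their change in bond order that the two breaking bonds have made at the transition state of the 2-pyridyl member, 56%, and that at the transition state of the trifluoromethyl member, 60%, are about the same. C1-C5 is further along than O6-C2 at the transition state of the 2-pyridyl member. How evenly the two breaking bonds change comes next: the synchronicity at the transition state of the 2-pyridyl member, 0.73, is smaller than that at the transition state of the trifluoromethyl member, 0.90. Along the path, the transition state is central in both members. At the product end of the step, the reaction energy in electronic energy between the separate, relaxed molecules of the two sides at ωB97M-V/def2-TZVP//B3LYP-D3(BJ)/def2-SVP in the gas phase for the 2-pyridyl member, 33.9 kcal/mol, is lower than that for the trifluoromethyl member, 36.1 kcal/mol.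

Does the C1-C5 distance at the transition state go along with the barrier here?

In this pair the lower barrier in electronic energy above the reactant at its lowest located minimum at ωB97M-V/def2-TZVP//B3LYP-D3(BJ)/def2-SVP in the gas phase goes with the longer C1-C5 distance at the transition state.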